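The ring to read is the one the reacting atoms make at the saddle point of `C/[CH:8]=[CH:2]/[CH2:6][O:5]/[CH:7]=[CH:4]/CC#N>>C[C@@H:8]([CH:2]=[CH2:6])[C@@H:4](CC#N)[CH:7]=[O:5]`: six atoms, C4, C7, O5, C6, C2 and C8, lying as a chair. As drawn, from left to right, this step is a Claisen-type [3,3]-sigmatropic rearrangement of an allyl vinyl or allyl aryl ether, sulfide or amine. The reactant is an open-chain ether, and O5 holds its two arms. One arm runs from O5 through the methylene carbon C6 to C2, which is double-bonded to C8, and C8 carries a methyl group. The other arm starts at C7, bonded straight to O5 and double-bonded to C4, and C4 carries a methylene group with a cyano group on it. Both double bonds are drawn trans. The bond C4-C8 forms between the two arm ends, and O5-C6 breaks. C7-O5 rises to a double bond, C6-C2 rises to a double bond, C4-C7 drops to a single bond, and C2-C8 drops to a single bond. The product is an aldehyde at C7 with a terminal alkene at C6, and C4 and C8 are new stereocentres, each bearing one hydrogen. Both barriers count from the reactant at its lowest located minimum, at B3LYP-D3(BJ)/def2-SVP in the gas phase, with geometries and harmonic frequencies of that level; in this class one molecule passes through the saddle point. No vibration is ever at rest; what all of them keep at absolute zero is the zero-point energy, and its change enters the barrier. This step's barrier: 26.6 kcal/mol in electronic energy, 25.0 kcal/mol with zero-point energy; the correction is -1.6 kcal/mol. -1.4 kcal/mol is the median correction over 2,211 of the class's steps, and -1.8 kcal/mol to -0.9 kcal/mol holds four in five of them; the step told here lies inside that range. To estimate a further step of this class, take 1.4 kcal/mol off its electronic barrier and expect to be within 0.5 kcal/mol, as for at least four in five counted steps. Here: 26.6 kcal/mol less 1.4 kcal/mol leaves 25.2 kcal/mol, against 25.0 kcal/mol computed: 0.2 kcal/mol apart, inside the margin.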